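Let us put the step on the board: `FC(F)(F)[C:7]#[N+:4][S-:2].C/[CH:6]=[N:8]/c1ccc(F)cc1>>C[C@H:6]1[C:7](C(F)(F)F)=[N:4][S:2][N:8]1c1ccc(F)cc1`. What sits around the reacting atoms? C7 carries the trifluoromethyl group and is triply bonded to N4, and N4 is bonded to the terminal sulfur, S2. On the other partner, C6 carries a methyl group and a hydrogen and is doubly bonded to N8, and N8 carries a fluorophenyl ring. Two bonds must form: C7-C6 and S2-N8. C7-N4 is a triple bond on the left and a double bond on the right. C6-N8 drops to a single bond. The product as drawn holds a five-membered ring.

The step drawn here, read from left to right, is a 1,3-dipolar cycloaddition of a nitrile sulfide to an imine. This way round is computed here as a rival to the other one; whether partners of these two kinds take it in an experiment is not said here.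

How high is the saddle point between these ends? And when we say "the barrier", which number do we mean: how far does it move with the kind of energy, and how far with the method?

We need a convention for the board: the level is ωB97M-V/def2-TZVP//B3LYP-D3(BJ)/def2-SVP in the gas phase and the energies are given in electronic energy, unless something else is named; a barrier is counted from the separated molecules. On that footing, the saddle point carries a 10.7 kcal/mol barrier in electronic energy above the separated molecules at ωB97M-V/def2-TZVP//B3LYP-D3(BJ)/def2-SVP in the gas phase.

Now we go through the kinds of energy. Zero-point energy is the vibrational energy that a molecule keeps even in its lowest vibrational state. With that term in place, the step shows an 11.7 kcal/mol barrier in electronic energy with zero-point energy above the separated molecules at ωB97M-V/def2-TZVP//B3LYP-D3(BJ)/def2-SVP in the gas phase. We can also place this as a shift: going from electronic energy to electronic energy with zero-point energy at B3LYP-D3(BJ)/def2-SVP in the gas phase moves the barrier, counted from the separated molecules, by 1.0 kcal/mol, which counts as about the same.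

Enthalpy is next, and here we write down an 11.2 kcal/mol barrier in enthalpy above the separated molecules at ωB97M-V/def2-TZVP//B3LYP-D3(BJ)/def2-SVP in the gas phase. Its shift goes beside it: going from electronic energy to enthalpy at B3LYP-D3(BJ)/def2-SVP in the gas phase moves the barrier, counted from the separated molecules, by 0.5 kcal/mol, which counts as about the same.

Free energy comes after that, and the step shows a 24.7 kcal/mol barrier in free energy (harmonic, 1 atm) above the separated molecules at ωB97M-V/def2-TZVP//B3LYP-D3(BJ)/def2-SVP in the gas phase. As a shift, going from electronic energy to free energy (harmonic, 1 atm) at B3LYP-D3(BJ)/def2-SVP in the gas phase raises the barrier, counted from the separated molecules, by 14.0 kcal/mol. The low modes get their own treatment, and the board then has a 25.5 kcal/mol barrier in free energy (low modes after Grimme, 1 atm) above the separated molecules at ωB97M-V/def2-TZVP//B3LYP-D3(BJ)/def2-SVP in the gas phase. Now the standard state. The harmonic treatment gives a 22.8 kcal/mol barrier in free energy (harmonic, 1 M) above the separated molecules at ωB97M-V/def2-TZVP//B3LYP-D3(BJ)/def2-SVP in the gas phase. The treatment of the low modes gives a 23.6 kcal/mol barrier in free energy (low modes after Grimme, 1 M) above the separated molecules at ωB97M-V/def2-TZVP//B3LYP-D3(BJ)/def2-SVP in the gas phase.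

What about the method? We return to bare electronic energy and leave the geometries alone. Keeping the structures of the saddle point and of the minima on both sides as B3LYP-D3(BJ)/def2-SVP gave them, the barrier in electronic energy above the separated molecules in the gas phase is 3.3 kcal/mol at B3LYP-D3(BJ)/def2-SVP, 7.4 kcal/mol at B3LYP-D3(BJ)/def2-TZVP, 6.8 kcal/mol at PBE0-D3(BJ)/def2-TZVP, 8.5 kcal/mol at ωB97X-D/def2-SVP and 10.7 kcal/mol at ωB97M-V/def2-TZVP. We can take these one at a time. To begin, set against B3LYP-D3(BJ)/def2-SVP, B3LYP-D3(BJ)/def2-TZVP//B3LYP-D3(BJ)/def2-SVP raises the barrier, counted from the separated molecules, by 4.1 kcal/mol, both in electronic energy in the gas phase. Next, set against B3LYP-D3(BJ)/def2-SVP, PBE0-D3(BJ)/def2-TZVP//B3LYP-D3(BJ)/def2-SVP raises the barrier, counted from the separated molecules, by 3.5 kcal/mol, both in electronic energy in the gas phase. And then, set against B3LYP-D3(BJ)/def2-SVP, ωB97X-D/def2-SVP//B3LYP-D3(BJ)/def2-SVP raises the barrier, counted from the separated molecules, by 5.2 kcal/mol, both in electronic energy in the gas phase.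

Where does the step lead? The path has a reaction energy of -25.9 kcal/mol in electronic energy between the minima at the two ends of the path at B3LYP-D3(BJ)/def2-SVP in the gas phase. The step ends with a reaction energy of -37.9 kcal/mol in electronic energy between the minima at the two ends of the path at ωB97M-V/def2-TZVP//B3LYP-D3(BJ)/def2-SVP in the gas phase.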